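`O=c1o[cH:1][cH:6][c:5](C(F)(F)F)[cH:7]1.CO[C:2]#[CH:9]>>CO[C:2]1=[CH:9][C@@H:1]2OC(=O)[C@H:7]1[C:5](C(F)(F)F)=[CH:6]2`

`O=c1o[cH:1][cH:6][c:5](C(F)(F)F)[cH:7]1.FC(F)(F)[C:2]#[CH:9]>>O=C1O[C@H:1]2[CH:6]=[C:5](C(F)(F)F)[C@@H:7]1[C:2](C(F)(F)F)=[CH:9]2`

The pair shown is made of two reactions of a single class: each time, from left to right as drawn, a Diels-Alder reaction of a 2-pyrone with an alkyne.

Both reactions start from one and the same molecule, the pyrone `O=c1[cH:7][c:5](C(F)(F)F)[cH:6][cH:1]o1`, with its trifluoromethyl group on C5, and in both it stands on the left-hand side beside a terminal alkyne. In the methoxy member the alkyne is `[CH:9]#[C:2]OC`, in the trifluoromethyl member `[CH:9]#[C:2]C(F)(F)F`; each has its triple bond between C2 and C9, and C9 carries a hydrogen atom. The right-hand side of each reaction is one bicyclic molecule: `CO[C:2]1=[CH:9][C@H:1]2[CH:6]=[C:5](C(F)(F)F)[C@@H:7]1C(=O)O2` for the methoxy member, `O=C1O[C@H:1]2[CH:6]=[C:5](C(F)(F)F)[C@@H:7]1[C:2](C(F)(F)F)=[CH:9]2` for the trifluoromethyl member. Two bonds form, the same two in both reactions: C7-C2 and C1-C9. C1 is the ring carbon bound to the ring oxygen, and C7 the ring carbon bound to the carbonyl carbon. The new carbon ring runs through C1, C9, C2, C7, C5 and C6, and the ring oxygen and the carbonyl carbon now span C1 and C7 as a bridge. No link between two atoms is gone. C5-C6 rises to a double bond, C7-C5 drops to a single bond, and C6-C1 drops to a single bond; the triple bond C2-C9 is a double bond on the right-hand side.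

The one group that differs is the group on C2: methoxy in one member, trifluoromethyl in the other. On the left-hand side it stands on an end of the triple bond, directly on an atom whose bonds change. On the right-hand side it stands on that same atom, C2, which there holds the new bond C7-C2 and the double bond to C9.

The same structures, optimised at B3LYP-D3(BJ)/def2-SVP, are used for both kinds of energy, and the harmonic frequencies come from that level; a reaction energy is, for both members, the difference between the separate, relaxed molecules of the two sides, left-hand side subtracted from right-hand side; a difference of 1.0 kcal/mol or less is too close to call; above that, the lower reaction energy is the more negative or less positive one; only the kind of energy changes; level and medium stay B3LYP-D3(BJ)/def2-SVP and the gas phase; in the zero-point-corrected energy each molecule's electronic energy is raised by the zero-point energy of its harmonic vibrations.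

Taken in electronic energy, the reaction energy is -50.1 kcal/mol in the methoxy member's case and -45.4 kcal/mol in the trifluoromethyl member's, so that the methoxy member lies 4.7 kcal/mol lower.

The methoxy member's reaction energy in the zero-point-corrected energy amounts to -45.4 kcal/mol, the trifluoromethyl member's to -41.1 kcal/mol: a difference of 4.3 kcal/mol, and the methoxy member lies lower.

Subtracting the methoxy member's reaction energy from the trifluoromethyl member's gives the energy of a formal exchange: the trifluoromethyl member's reaction forwards, the methoxy member's backwards.

On going from electronic energy to the zero-point-corrected energy the reaction energy of the methoxy member shifts by +4.7 kcal/mol, the one of the trifluoromethyl member by +4.3 kcal/mol; with its sign, the difference is +4.7 kcal/mol before and +4.3 kcal/mol after the change, 0.4 kcal/mol apart.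

In this class, where 550 pairs of 320 reactions are counted, this change of the kind of energy shifts a reaction energy by 4.2 kcal/mol and the difference within a pair by 0.2 kcal/mol, median sizes; in eight pairs out of ten the difference changes by at most 0.6 kcal/mol; 430 pairs can be ranked in electronic energy, and in the zero-point-corrected energy the ranking is unchanged in 407, reversed in none and lost, as too close, in 23; this pair is one of the pairs counted for the class.

If a pair is a new one of this class, take the difference in the zero-point-corrected energy to be its value in electronic energy: within 0.6 kcal/mol of that value eight times out of ten; in 407 of the 430 ranked pairs the lower member stays the same; a difference changes by 0.2 kcal/mol in the median, a reaction energy on its own shifts by 4.2 kcal/mol: at least twice as much; the accuracy of the harmonic treatment is not what these counts test.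

In this pair the difference changes by 0.4 kcal/mol, within the rule's 0.6 kcal/mol; and the methoxy member keeps the lower reaction energy from electronic energy to the zero-point-corrected energy.

How often such an estimate holds was counted on some computed cases of the class; for further cases it may hold less often.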